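Start with what you can read off the drawing: `O=C1CC[N+:2](=[CH2:8])[N-:7]1.C/[CH:1]=[CH:3]\OC(F)(F)F>>C[C@H:1]1[CH2:8][N:2]2CCC(=O)[N:7]2[C@H:3]1OC(F)(F)F`. On one side stands the ring `[CH2:8]=[N+:2]1CCC(=O)[N-:7]1`, with the methylene end C8 on the positively charged N2, and N7, the negatively charged ring nitrogen, next to the carbonyl carbon. On the other side stands an alkene with a methyl group on C1. Two bonds form: C8-C1 and N7-C3. As drawn, C8-N2 drops to a single bond, and C1-C3 drops to a single bond as well.

What has been changed between the two reactions? Only the group on C3, an atom that gains a bond. In `C/[CH:1]=[CH:3]\OC(F)(F)F` that group is trifluoromethoxy, with its oxygen sitting directly on C3. In `C/[CH:1]=[CH:3]\CC#N` it is cyanomethyl, with a methylene standing between C3 and the cyano group.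

What would you expect from these structures alone? The forecaster reasoned that the methylene would insulate the cyano group from the double bond. It reasoned that the alkene would gain nothing from that group. The forecaster thought the oxygen on C3 would still donate into the alkene and would concentrate coefficient on C1. It argued that C1 would then attack the electrophilic C8 with that help. It argued that the oxygen lone pair would stabilise positive character developing at C3. The forecaster concluded that the trifluoromethoxy member would have the lower barrier, and it expected a clear margin between the two.

The level is ωB97M-V/def2-TZVP//B3LYP-D3(BJ)/def2-SVP in the gas phase, the energies are given in electronic energy and a barrier is counted from the separated molecules, unless something else is named. On the order of the two barriers, the blind forecast that the trifluoromethoxy member would have the lower barrier does not hold: the barrier in electronic energy above the separated molecules at ωB97M-V/def2-TZVP//B3LYP-D3(BJ)/def2-SVP in the gas phase for the trifluoromethoxy member, 12.0 kcal/mol, is higher than that for the cyanomethyl member, 7.2 kcal/mol. The blind forecast of 2.5 kcal/mol for the gap by which the trifluoromethoxy member would lie below the other, both barriers taken in electronic energy above the separated molecules at ωB97M-V/def2-TZVP//B3LYP-D3(BJ)/def2-SVP in the gas phase, came out 7.3 kcal/mol too large. Put from one member to the other, the barrier in electronic energy above the separated molecules at ωB97M-V/def2-TZVP//B3LYP-D3(BJ)/def2-SVP in the gas phase of the trifluoromethoxy member lies 4.8 kcal/mol above that of the cyanomethyl member.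

Now you look inside the two transition states. The bond orders are of Wiberg's kind, in the IAO basis, at B3LYP-D3(BJ)/def2-SVP. Where do they stand on the path? The transition state is early in both members. The changed group stands on C3. The bond to ask about next is N7-C3, and then C8-C1 at the other end of the alkene. How far has each of them come? The two members are about the same in the mean share of their change in bond order that the two forming bonds have made, the share of its change in bond order that C8-C1 has made and the share of its change in bond order that N7-C3 has made, all at the transition state. And how evenly do the two bonds change? In the calculation, the synchronicity at the transition state of the cyanomethyl member, 0.84, is larger than that at the transition state of the trifluoromethoxy member, 0.77.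

Where does the step end? The reaction energy in electronic energy between the separate, relaxed molecules of the two sides at ωB97M-V/def2-TZVP//B3LYP-D3(BJ)/def2-SVP in the gas phase for the cyanomethyl member, -47.5 kcal/mol, and that for the trifluoromethoxy member, -47.3 kcal/mol, are about the same. One more comparison of barriers stands beside these: the barrier in electronic energy above the separated molecules at B3LYP-D3(BJ)/def2-SVP in the gas phase for the cyanomethyl member, 2.2 kcal/mol, is lower than that for the trifluoromethoxy member, 6.3 kcal/mol.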